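`O=[C:7]([N:8]=[N+:2]=[N-:3])[C:1]1(c2ccccn2)CC1`

The bond to be made is C1-N8 and the bonds to be broken are C1-C7 and N8-N2: in this one step C1 passes from C7 to N8, and N8 parts from N2. Two further bonds change order in the same step: C7-N8, drawn single in the reactant, rises to a double bond, and N2-N3, drawn double, rises to a triple bond. The labelled scheme is `O=[C:7]([N:8]=[N+:2]=[N-:3])[C:1]1(c2ccccn2)CC1>>[N:3]#[N:2].O=[C:7]=[N:8][C:1]1(c2ccccn2)CC1`.

The reactant, `[N-:3]=[N+:2]=[N:8][C:7](=O)[C:1]1(c2ccccn2)CC1`, carries an azide group on a carbonyl carbon. That carbon, C7, has three neighbours: a doubly bonded oxygen, the azide nitrogen N8 and the ring carbon C1. The azide chain runs N8, N2, N3, with a formal positive charge on N2 and a formal negative charge on N3. C1 has four carbon neighbours: C7, a carbon of a pyridine ring and two methylene carbons. The molecule has two rings: a six-membered pyridine, attached through the carbon next to its nitrogen, and a three-membered carbocycle. The bonds of both rings stay as drawn from reactant to product.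

Two products form. One is dinitrogen, `[N:3]#[N:2]`, made of N2 and N3 and free of formal charge. The other is the isocyanate `O=[C:7]=[N:8][C:1]1(c2ccccn2)CC1`, in which C7 has two neighbours, the oxygen and N8, each joined to it by a double bond. N8 now bears C1, and C1 keeps the pyridine ring and both methylene groups. The cyclopropane with its pyridine substituent thus ends up on nitrogen, and the oxygen stays on C7. The reactant and the isocyanate share every atom except N2 and N3.

58 reactions that we have computed ourselves make up a card of this reaction's class: each, as drawn, a Curtius rearrangement, each with a path that joins its two ends; all of them start from an acyl azide in which a tertiary carbon shifts (Curtius). A barrier counts from the minimum at the reactant end of the path; all energies are electronic, at ωB97M-V/def2-TZVP//B3LYP-D3(BJ)/def2-SVP in the gas phase. The card's barriers have a median of 29.3 kcal/mol; eight of ten lie between 28.1 kcal/mol and 31.1 kcal/mol. Tried on its own members, each left out in turn, the median of the others misses the calculated barrier by 1.0 kcal/mol on the mean; 95% of these estimates lie within two kcal/mol. For this reaction the estimate, the median of the other members, is 29.3 kcal/mol. Calculated, the barrier is 29.7 kcal/mol. That lies inside the span of the card's middle eight tenths. The estimate came out 0.4 kcal/mol too low, a miss smaller than the card's mean error of 1.0 kcal/mol. At the saddle point, C1-N8: between 2.16 Å and 2.27 Å in eight of ten of the card's reactions, 2.23 Å by the card's estimate, 2.14 Å in the calculation; C1-C7: between 1.57 Å and 1.67 Å in eight of ten of the card's reactions, 1.63 Å by the card's estimate, 1.57 Å in the calculation; N8-N2: between 1.77 Å and 1.81 Å in eight of ten of the card's reactions, 1.79 Å by the card's estimate, 1.79 Å in the calculation. As judged by how far its bonds have changed, the saddle point is early.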